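A: Start with what the forecaster could see. It had the open chain `[H]/[N:9]=[C:5](N)\[C:1](C)=[CH:8]\C`, the ring `C[CH:8]1[NH:9][C:5](N)=[C:1]1C`, the list of bonds that change, and the method. It had no number of the calculation.

B: And what do the drawings alone say?

A: N9 is doubly bonded to C5, C5 is singly bonded to C1, and C1 is doubly bonded to C8. In the product N9 and C8 are joined, so a four-membered ring closes. C8-N9 forms. C1-C8 drops to a single bond, C5-C1 rises to a double bond, and C5-N9 drops to a single bond. An amino group sits on C5, and methyl groups sit on C1 and on C8.

B: How did the reasoning run from there?

A: The forecaster pictured a four-electron ring closure of the chain with a twist of both ends. It reasoned that two conjugated double bonds would be traded for one double bond, one new single bond and a small ring. The forecaster concluded that the closure should cost energy, so that the transition state should look like the ring rather than the chain.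

B: Did the substituents enter?

A: The forecaster thought the amino group would stabilise the open chain somewhat beyond what it does for the ring, and it expected this to add to the barrier. The methyl groups were expected to leave the electronic character of the step alone. For the forming bond the forecaster argued that the lone pair on nitrogen could start to bond with less distortion than a carbon end would need. It expected a partly made bond, still longer than the finished single bond.

B: Then the geometry. How close are the two ends at the saddle point?

A: The reacting atoms form a ring of four atoms there, and the optimised structure has a C8-N9 distance of 2.07 Å at the transition state, against a C8-N9 distance of 1.51 Å at the product end of the path. The blind forecast of 2.05 Å for C8-N9 at the transition state was 0.02 Å too short, which counts as a hit.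

B: Is it a proper saddle point, and is there anything between the two ends of the path?

A: The vibrational analysis finds a single imaginary frequency of 604i cm-1, and the path runs in one stage.

B: Now the energies. Which convention applies?

A: One statement covers it: what follows is electronic energy at B3LYP-D3(BJ)/def2-SVP in the gas phase wherever nothing else is named, with each barrier counted from the minimum at the reactant end of the path. The closure ends with a reaction energy in electronic energy between the minima at the two ends of the path at B3LYP-D3(BJ)/def2-SVP in the gas phase that comes to 21.5 kcal/mol.

B: And the climb to the saddle point?

A: In the calculation it comes out as a 53.1 kcal/mol barrier in electronic energy above the minimum at the reactant end of the path at B3LYP-D3(BJ)/def2-SVP in the gas phase. On that height, the blind forecast of 42.0 kcal/mol for the barrier in electronic energy above the minimum at the reactant end of the path at B3LYP-D3(BJ)/def2-SVP in the gas phase was 11.1 kcal/mol too low.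

B: What remains is how far the bonds have come. Define the terms.

A: Here by bond order is meant the Wiberg bond order in the IAO basis, by charge the IAO charge. The new bond shows a bond order of 0.60 for C8-N9 at the transition state, and C8-N9 stands at 61% of its change in bond order.

B: And the three bonds of the old chain?

A: The saddle point carries a bond order of 1.26 for C1-C8, a bond order of 1.47 for C5-C1 and a bond order of 1.24 for C5-N9.

B: Where does that put the saddle point along the path?

A: As to its position, the blind forecast that the transition state would be late holds: the transition state is late.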